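A: Here is what the forecaster saw: `[O:1]=[C:2]([O:9][C@H:3]1[C@@H:6](O[C@@H]([C@H]1O)CO)n1cc(-c2cscc2)nn1)C>>[OH:1][C:2](=[O:9])C.c1cscc1-c1cn([C:6]2O[C@H](CO)[C@H]([CH:3]=2)O)nn1`. The forecaster pictured the acetate on C3 and H6 on C6 on the same face of the ring.

B: What does the drawing itself settle?

A: O1-H6 forms, while O9-C3 and C6-H6 break. C2-O1 turns into a single bond, C2-O9 rises to a double bond, and C3-C6 gains double-bond character. C6 carries the triazole and the ring oxygen. The ring also bears a hydroxyl group and a hydroxymethyl group. Acetic acid is one product, and the other keeps the ring with its new C3-C6 double bond.

B: Where would that put the transition state?

A: The forecaster reasoned that cationic character at C3 would find poor support from the nearby triazole and ring oxygen. It expected H6 to be unusually acidic because of the triazole. The forecaster concluded that the transition state would be balanced, with O1-H6 near the middle of its transfer.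

B: And the breaking carbon-oxygen bond?

A: The forecaster expected O9-C3 to be substantially broken all the same.

B: How high would the barrier be?

A: The forecaster reasoned that a double bond in the five-membered ring would raise it. Poor support for a cation should raise it too. It argued that the acidic hydrogen and the conjugated alkene would lower it.

B: Now the calculation. What is the step called, and what stands behind the numbers?

A: The drawing shows a loss of acetic acid from an acetate. The source of the coordinates and energies is a neural network potential named OrbMol v2. The potential was trained to match ωB97M-V in def2-TZVPD. A small network taught on like steps at the potential's target DFT level adjusted the electronic energies and left the geometries unchanged. Values are gas-phase free energy (low modes after Grimme, 1 atm and 298 K), counted from the minimum at the start of the path.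

B: How high is it, then?

A: The climb comes out as a 51.0 kcal/mol barrier. The blind guess of 44.0 kcal/mol for the barrier turned out 7.0 kcal/mol too low. One initial conformer underlies the barrier.

B: And the balance between the two sides?

A: Next comes an energy of reaction of 2.5 kcal/mol between the minima at either end, where the products remain together as one complex.

B: Then the bonds at the transition state. How far has each changed?

A: The bond orders are of Wiberg's kind, by GFN2-xTB. The optimised structure has C6-H6 with a bond order of 0.39 at the saddle point, O1-H6 with a bond order of 0.43 and O9-C3 with a bond order of 0.31.

B: And the acetate carbon and the ring?

A: Around C2 there are C2-O1 with a bond order of 1.41 and C2-O9 with a bond order of 1.46, and the ring has C3-C6 with a bond order of 1.32.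

B: What about the lengths for the moving hydrogen?

A: In the reactant the computation yields a C6-H6 separation of 1.09 Å at the path's start, and the saddle point has C6-H6 at 1.37 Å at the saddle point.

B: And on the oxygen side of H6?

A: The product acid shows O1-H6 measuring 0.98 Å at the path's product end, and the saddle point shows O1-H6 at 1.24 Å in the transition structure. The guess of 1.25 Å for O1-H6 turned out 0.01 Å too long.

B: That leaves the carbon-oxygen bond.

A: The reactant has O9-C3 measuring 1.44 Å at the reactant end of the path, and the saddle point has an O9-C3 distance of 1.98 Å in the transition structure. The forecast of 2.10 Å for O9-C3 turned out 0.12 Å too long. A hydrogen bond that is not drawn joins a hydroxyl hydrogen to O9 at all three points. The thermal terms were taken from the uncorrected potential.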